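The reaction as drawn is `C(N(c1[c:8]c(ccc1C)CN1CCCC1)C[CH:6]=[CH2:1])(=O)c1ccc(cc1)Nc1ncc(c(-c2cn(nc2)C)n1)C(F)(F)F>>C1N(Cc2[c:8]3[CH2:1][CH:6]CN(c3c(C)cc2)C(=O)c2ccc(Nc3ncc(c(n3)-c3cnn(C)c3)C(F)(F)F)cc2)CCC1`. In the reactant, C8 is a ring carbon with an unpaired electron and no hydrogen. One of its neighbours carries the pyrrolidinylmethyl group; the other carries the amide nitrogen, and the ring carbon beyond that one bears a methyl group. The amide nitrogen also holds the carbonyl of a substituted benzoyl group and an allyl group, whose methylene links the nitrogen to C6. C6 and the terminal carbon C1 share the double bond. This is a six-membered ring closure by an aryl radical on an allyl group. C1-C8 forms, and no bond breaks. C1-C6 becomes a single bond, and in the product the unpaired electron stands on C6, within the new ring. How close are C1 and C8 at the saddle point, and how does C1-C6 there compare with its length in the two minima? The calculation places C1-C8 at 2.31 Å at the transition state, with C1-C6 at 1.35 Å in the transition structure. The two minima have C1-C6 at 1.32 Å at the reactant end of the path and C1-C6 at 1.49 Å at the end of the path. The bond between the aryl carbon and the allyl terminus appears as C1-C8 at 1.52 Å in the path's last minimum. What is the barrier, and where does the step finish in energy? Here, values are gas-phase electronic energy, measured from the minimum on the reactant side. Coordinates and energies come from OrbMol v2, a neural network potential. The step faces a barrier that comes to 5.5 kcal/mol. It comes out with a reaction energy of -37.2 kcal/mol between the path's two minima. The barrier is that of one initial conformer. The potential was trained to match ωB97M-V with def2-TZVPD.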